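On the drawing of `CN(C)C(=O)[C@H:3]1[CH2:2][C:9](=O)[O:1]1`, C3 carries one hydrogen and the dimethylamide group, C2 is a bare methylene, C9 is a carbonyl carbon with its oxygen outside the ring, and O1 links C9 back to C3. The ring has four members and is a lactone. The amide carbonyl stays outside that ring, attached through its carbon to C3.

Comparing the two ends of the reaction, the ring comes apart into two molecules. C2-C3 breaks. O1-C9 breaks. C3-O1 rises to a double bond. C2-C9 rises to a double bond. The atoms C3 and O1 end up as the aldehyde group of `CN(C)C(=O)C=O`, which still carries the dimethylamide group. The atoms C2 and C9 leave as ketene, `C=C=O`.

From these structures the forecaster reasoned that the ring would open in a single stage with one transition state. It mistakenly thought O1-C9 was the weaker bond (an ester's acyl C-O bond is normally stronger than a C-C single bond) and expected it to stretch ahead of C2-C3. The forecaster judged the reaction to be close to thermoneutral or mildly endothermic, so the transition state should sit midway along the path. The forecaster reasoned that the amide on C3 should lower the barrier only slightly, and it expected a barrier typical for the thermal fragmentation of a beta-lactone.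

That leaves four things for the calculation to settle: how many stages the path has, where its top lies, how high that top is, and how the two ring bonds share the work.

Now the path itself, walked from the reactant end onward. For every figure from here on, barriers are counted from the minimum at the reactant end of the path; unless something else is named they are given in electronic energy, in the gas phase, at B3LYP-D3(BJ)/def2-SVP. For the bonds, by bond order is meant the Wiberg bond order in the IAO basis, by charge the IAO charge.

Close to the reactant end, the two ring bonds are the place to look. At 1% of the stretch of the path in which the bonds change the electronic energy at B3LYP-D3(BJ)/def2-SVP in the gas phase is 15.8 kcal/mol above the minimum at the reactant end of the path, with C2-C3 at 1.58 Å (bond order 0.95), O1-C9 at 1.41 Å (0.96).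

How many stages does the path have? The blind forecast that the path would run in one stage holds: the path has a single stage.

Where does its top lie? The transition state comes at 59% of the stretch of the path in which the bonds change. The two ring bonds at that spot are the next thing to read. At 59% of the stretch of the path in which the bonds change the electronic energy at B3LYP-D3(BJ)/def2-SVP in the gas phase is 55.5 kcal/mol above the minimum at the reactant end of the path, with C2-C3 at 2.15 Å (bond order 0.39), O1-C9 at 1.89 Å (0.36). The blind forecast that the transition state would be central does not hold: judged by how far the bond changes have come, the transition state is late.

How high is the top, then? The calculation gives a barrier in electronic energy above the minimum at the reactant end of the path at B3LYP-D3(BJ)/def2-SVP in the gas phase that comes to 55.5 kcal/mol. Beside it stands a barrier in electronic energy above the minimum at the reactant end of the path at ωB97M-V/def2-TZVP//B3LYP-D3(BJ)/def2-SVP in the gas phase that comes to 59.8 kcal/mol. On the height of the climb, the blind forecast of 42.0 kcal/mol for the barrier in electronic energy above the minimum at the reactant end of the path at B3LYP-D3(BJ)/def2-SVP in the gas phase was 13.5 kcal/mol too low.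

What of the sequence of the two ring bonds? Each has a midpoint of its change, and those two spots can be set side by side. O1-C9 is half changed at 48% of the stretch of the path in which the bonds change. C2-C3 is half changed at 52% of that stretch. At the saddle point itself the comparison is direct: O1-C9 and C2-C3 are about equally far along at the transition state. The blind forecast that O1-C9 would change before C2-C3 along the path stays open: the calculation does not settle it.

Past the top, the thing to watch is what remains of the two ring bonds as the aldehyde and the ketene move apart. At 74% of the stretch of the path in which the bonds change the electronic energy at B3LYP-D3(BJ)/def2-SVP in the gas phase is 51.8 kcal/mol above the minimum at the reactant end of the path, with C2-C3 at 2.28 Å (bond order 0.20), O1-C9 at 2.05 Å (0.18).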